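Bonds to make and break, reading `Clc1cccc(/[CH:2]=[S+:7]/[O-:4])c1.C[C:8]#[C:9]C=O>>C[C:8]1=[C:9](C=O)[C@@H:2](c2cccc(Cl)c2)[S:7][O:4]1`: C2-C9 forms and O4-C8 forms, C2-S7 drops to a single bond, and C9-C8 goes from a triple to a double bond. O4 stays attached to S7 in the drawing, by a single line on both sides of the arrow.

Now the two partners. The first is `Clc1cccc(/[CH:2]=[S+:7]/[O-:4])c1`. S7 sits in the middle of a three-atom chain, carrying a formal plus charge, and O4 at the end carries a formal minus charge. C2 at the other end bears one hydrogen and a phenyl ring with chlorine meta to the point of attachment. That aryl group is drawn trans to O4, which puts the hydrogen on C2 on the same side as O4.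

The second is `C[C:8]#[C:9]C=O`, a four-carbon alkyne with an aldehyde on one end of the triple bond and a methyl group on the other. C8 carries the methyl group and C9 carries the aldehyde group, so the two alkyne carbons are differently substituted.

The product is `C[C:8]1=[C:9](C=O)[C@@H:2](c2cccc(Cl)c2)[S:7][O:4]1`, and every atom of both partners is still in it. It contains a five-membered ring made of one oxygen, one sulfur and three carbons. Going round the ring: O4, S7, C2, C9, C8, and back to O4. The formal charges are gone. C8 keeps its methyl group and is now a ring alkene carbon bound to O4. C9, the other alkene carbon, keeps the aldehyde group, drawn unchanged, and is bound to C2. C2 is now a saturated ring carbon with its hydrogen and its chloroaryl group, and it is a stereocentre, drawn as one configuration.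

A card of this reaction's class is counted over 39 reactions that we have computed ourselves, each with a path that joins its two ends; each is, as drawn, a 1,3-dipolar cycloaddition of a sulfine (a thiocarbonyl oxide) to an alkyne; all of them pair a thiocarbonyl S-oxide with a disubstituted alkyne, and vary in the group trans to the oxygen on the thiocarbonyl S-oxide's hydrogen-bearing carbon and in the group on the triple bond across from the methyl group; of this reaction the same holds, and the card was counted without it. At ωB97M-V/def2-TZVP//B3LYP-D3(BJ)/def2-SVP in the gas phase, all energies are electronic; a barrier counts from the separated molecules. Eight of ten barriers of the card lie between 17.9 kcal/mol and 24.1 kcal/mol; the median, 21.2 kcal/mol, is the estimate for this reaction. As an estimate for a member left out, the median of the others has a mean absolute error of 2.0 kcal/mol; for 49% of the members it lies within two kcal/mol. This reaction's calculated barrier is 15.1 kcal/mol. That lies under the lower end of the span of the card's middle eight tenths. The estimate is 6.1 kcal/mol too high; this miss is larger than the card's mean error, 2.0 kcal/mol. At the saddle point, C2-C9 measures 2.16 Å to 2.31 Å in eight of ten of the card's reactions; the estimate, their median, is 2.28 Å, the calculated length 2.39 Å, 0.11 Å apart; O4-C8 measures 2.09 Å to 2.28 Å in eight of ten of the card's reactions; the estimate, their median, is 2.20 Å, the calculated length 1.97 Å, 0.23 Å apart. C2-C9 is the longer of the two forming bonds in the card's estimate and in the calculation alike. The saddle point is early, judged by how far the bond changes have come.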